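`[BH3-:6][NH3+:4].COC/[CH:2]=[N:8]/c1ccccc1`

The bonds to be made are H6-C2 and H4-N8, and the bonds to be broken are B6-H6 and H4-N4, in `[BH3-:6][NH3+:4].COC/[CH:2]=[N:8]/c1ccccc1>>[BH2:6][NH2:4].COC[CH2:2][NH:8]c1ccccc1`. The step drawn here, read from left to right, is a transfer of two hydrogens from an amine borane to an imine.

On the left of the arrow, B6 and N4 are joined and each carries three hydrogens, among them H6 on B6 and H4 on N4. B6 bears a formal negative charge and N4 a formal positive one. In the second partner, C2 and N8 are joined by a double bond. C2 carries one hydrogen and the methoxymethyl group, and N8 carries the phenyl ring and no hydrogen. On the right of the arrow, B6 and N4 each carry two hydrogens and neither bears a formal charge. The former H6 now stands on C2, the former H4 stands on N8, and C2-N8 drops to a single bond. The phenyl ring on N8 and the methoxymethyl group on C2 appear unchanged on the right of the arrow. So the two hydrogens leave neighbouring atoms and arrive on neighbouring atoms.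

The open questions concern where along the path the transition state lies, how far the bonds have come there, and how high it stands. To follow this in numbers, barriers are counted from the complex of the two partners; unless something else is named they are given in electronic energy, in the gas phase, at B3LYP-D3(BJ)/def2-SVP. For the bonds, charges are IAO charges and bond orders are Wiberg bond orders in the IAO basis.

Look at H4 on N4 and at H6 on B6. 2% into the stretch of the path in which the bonds change, the electronic energy at B3LYP-D3(BJ)/def2-SVP in the gas phase stands at 8.6 kcal/mol above the complex of the two partners; H4-N8 is 1.75 Å long (bond order 0.12), H6-C2 is 2.01 Å long (0.07), H4-N4 is 1.05 Å long (0.78), B6-H6 is 1.23 Å long (0.89).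

Along the path the bonds change in one stage. Where does the transition state lie? The transition state comes at 42% of the stretch of the path in which the bonds change.

How far have the changing bonds come there? Judged by how far the bond changes have come at the transition state, 36% on average (under 40% early, over 60% late), the transition state is early; the per cent of the stretch says where it lies on the way, which is another measure.

How do the two bonds at H4 stand to each other at that point? At the transition state, H4-N8 and H4-N4 are about equally far along. And the two bonds at H6, B6-H6 and H6-C2? At the transition state, B6-H6 and H6-C2 are about equally far along.

How high is the barrier? The calculation gives a barrier in electronic energy above the complex of the two partners at B3LYP-D3(BJ)/def2-SVP in the gas phase that comes to 14.9 kcal/mol. Beside it stands a barrier in electronic energy above the complex of the two partners at ωB97M-V/def2-TZVP//B3LYP-D3(BJ)/def2-SVP in the gas phase that comes to 20.5 kcal/mol.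

Where do H4 and H6 stand at the transition state, between N4 and N8 and between B6 and C2? 42% into the stretch of the path in which the bonds change, the electronic energy at B3LYP-D3(BJ)/def2-SVP in the gas phase stands at 14.9 kcal/mol above the complex of the two partners; H4-N8 is 1.42 Å long (bond order 0.34), H6-C2 is 1.45 Å long (0.39), H4-N4 is 1.19 Å long (0.56), B6-H6 is 1.37 Å long (0.54).

At 42% of that stretch the path is not yet at its end: the energy there lies 39.7 kcal/mol above the minimum at the product end of the path. The step comes with a reaction energy of -24.8 kcal/mol in electronic energy between the minima at the two ends of the path at B3LYP-D3(BJ)/def2-SVP in the gas phase.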